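How far along its path does the saddle point of this step lie, and does the step go with the others of its class?

Let us begin at the reactant end of the path, where every bond still stands as drawn, and take the whole change from the structures: `N#C[C:7]1=[C:9](c2cccc(F)c2)[C@H:5]2O[C@@H:2]1[CH:3]=[CH:1]2>>N#C[c:7]1[c:9](-c2cccc(F)c2)[cH:5]o[cH:2]1.[CH:1]#[CH:3]`.

The step drawn here, read from left to right, is a retro-Diels-Alder loss of an alkyne from a 7-oxanorbornadiene to a furan.

Take the reactant, `N#C[C:7]1=[C:9](c2cccc(F)c2)[C@@H:5]2[CH:1]=[CH:3][C@H:2]1O2`, atom by atom. It has a six-membered carbon ring. An oxygen bridge across that ring divides the molecule into two five-membered rings that share the oxygen. Going round the carbon ring, one meets C5, C9, C7, C2, C3 and C1. The oxygen joins C5 to C2, so these two atoms are the bridgeheads, and each carries one hydrogen.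

Two links of two carbons run between the bridgeheads. In one link, C7 and C9 are joined by a double bond, and this pair bears the substituents: the cyano group sits on C7 and the meta-fluorophenyl group on C9. C7 is bonded to C2 and C9 to C5, so the cyano group stands next to the bridgehead C2 and the fluorophenyl group next to the bridgehead C5. In the other link, C3 and C1 are joined by a double bond, and each of these atoms carries a hydrogen and nothing else.

Now the change itself. Two bonds break: C5-C1 and C2-C3. C3-C1 rises to a triple bond, and these two atoms leave with their hydrogens as acetylene, `C#C`. What remains is the ring of C5, C9, C7, C2 and the oxygen, the furan `N#C[c:7]1[cH:2]o[cH:5][c:9]1-c1cccc(F)c1`. In that ring, C5-C9 rises to a double bond, C7-C2 rises to a double bond, and C9-C7 drops to a single bond. The oxygen keeps its bonds to C5 and C2. The furan carries the cyano group on C7 and the fluorophenyl group on C9, two neighbouring ring atoms, while C5 and C2, the two atoms bonded to the oxygen, keep their hydrogens.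

How far have C5-C1 and C2-C3 come at the saddle point?

How far a bond has come means the share that it has made of its change in Wiberg bond order between the path's two ends; energies are electronic, at B3LYP-D3(BJ)/def2-SVP, in the gas phase, counted from the minimum at the reactant end of the path. The step has a barrier of 39.6 kcal/mol and a reaction energy of +14.6 kcal/mol. At the saddle point C5-C1 measures 2.18 Å (bond order 0.37) and C2-C3 measures 2.15 Å (bond order 0.39). The 181 steps of its class, computed alike, have a median of 60% for how far the two breaking bonds have come at the saddle point, and eight of ten lie between 59% and 63%; here it is 61% on the mean: this step lies inside that span. Up to a reaction energy of +11.1 kcal/mol, their median, these steps make up the less uphill half, with saddle points at a median of 60%; the other half at 61%: within a point of each other: in this class the two halves do not part; this step is of the more uphill half. From class to class: of the 116 classes computed alike, the third whose median reaction energies are the most downhill (-107.7 kcal/mol to -31.9 kcal/mol) has its classes' saddle points at a median of 27%, the middle third 40%, the third at the uphill end (-6.0 kcal/mol to +37.8 kcal/mol) 51%; this step's class, at +11.1 kcal/mol, is of the last third; for related steps textbooks know this direction, the more downhill the earlier the saddle point, as the Hammond postulate. Eight of ten or more of the steps of this step's class keep within 3 points of its median; allow for as much on a next step of the class.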